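Two bonds have to be made in `Br[c:1]1[cH:2][cH:3]o[cH:7]1.O=C1C=CC(=O)[CH:8]=[C:9]1Br>>O=C1C=CC(=O)[C@H:8]2[C@@H:7]3O[C@@H:3]([CH:2]=[C:1]3Br)[C@@:9]12Br`: C3-C9 and C7-C8. Nothing in the drawing has to break outright. Of the bonds already present, C9-C8 drops to a single bond, and so do C3-C2 and C1-C7 in the diene, while C2-C1 rises to a double bond. The diene `Br[c:1]1[cH:2][cH:3]o[cH:7]1` offers C3 and C7, the two ring carbons next to its oxygen. The dienophile `O=C1C=CC(=O)[C:9](Br)=[CH:8]1` offers C9, which bears bromine, and C8, which bears hydrogen. In the product `O=C1C=CC(=O)[C@:9]2(Br)[C@@H:3]3[CH:2]=[C:1](Br)[C@@H:7](O3)[C@H:8]12` the former ring oxygen of the diene spans C3 and C7, and C1 keeps its bromine on the new double bond to C2. The step drawn here, read from left to right, is a Diels-Alder reaction.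

The saddle point and the minima on both sides were optimised at B3LYP-D3(BJ)/def2-SVP, and the reacting atoms at that saddle point form a ring of six atoms, endo. Every other level discussed here is a single point on those geometries. The drawing carries no energy, so the questions stay open. How high is the barrier at the level of the geometries? What does each single point give for the same saddle point? How far does each value lie from the reference, and in which direction?

To fix the convention, unless the sentence names something else, read every energy as electronic energy at B3LYP-D3(BJ)/def2-SVP in the gas phase and every barrier as measured from the separated molecules. For the optimised structures, the calculation arrives at a barrier that comes to 12.9 kcal/mol in electronic energy above the separated molecules at B3LYP-D3(BJ)/def2-SVP in the gas phase. Two single points share a basis set, and the one taken here to open the series gives a barrier that comes to 25.8 kcal/mol in electronic energy above the separated molecules at B3LYP/6-31G(d)//B3LYP-D3(BJ)/def2-SVP in the gas phase. Its partner on that basis set gives a barrier that comes to 12.2 kcal/mol in electronic energy above the separated molecules at B3LYP-D3(BJ)/6-31G(d)//B3LYP-D3(BJ)/def2-SVP in the gas phase. The remaining single point, with another functional and another basis set, yields a barrier that comes to 15.5 kcal/mol in electronic energy above the separated molecules at ωB97M-V/def2-TZVP//B3LYP-D3(BJ)/def2-SVP in the gas phase.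

Now the reaction energies, taken in the same sequence of levels. The step from the two reactants to the product carries a reaction energy that comes to -8.7 kcal/mol in electronic energy between the separate, relaxed molecules of the two sides at B3LYP-D3(BJ)/def2-SVP in the gas phase. The opening single point assigns it a reaction energy that comes to 2.2 kcal/mol in electronic energy between the separate, relaxed molecules of the two sides at B3LYP/6-31G(d)//B3LYP-D3(BJ)/def2-SVP in the gas phase. Its partner assigns a reaction energy that comes to -10.5 kcal/mol in electronic energy between the separate, relaxed molecules of the two sides at B3LYP-D3(BJ)/6-31G(d)//B3LYP-D3(BJ)/def2-SVP in the gas phase. The remaining single point assigns a reaction energy that comes to -13.6 kcal/mol in electronic energy between the separate, relaxed molecules of the two sides at ωB97M-V/def2-TZVP//B3LYP-D3(BJ)/def2-SVP in the gas phase.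

What remains is the distance of each barrier from the reference, for this saddle point alone. For the opening single point, with B3LYP-D3(BJ)/def2-SVP as the reference, B3LYP/6-31G(d)//B3LYP-D3(BJ)/def2-SVP gives a barrier, counted from the separated molecules, that is 12.9 kcal/mol higher, in electronic energy in the gas phase. For its partner on the same basis set, with B3LYP-D3(BJ)/def2-SVP as the reference, B3LYP-D3(BJ)/6-31G(d)//B3LYP-D3(BJ)/def2-SVP moves the barrier, counted from the separated molecules, by no more than 0.7 kcal/mol, in electronic energy in the gas phase: the two values count as about the same. For the remaining single point, with B3LYP-D3(BJ)/def2-SVP as the reference, ωB97M-V/def2-TZVP//B3LYP-D3(BJ)/def2-SVP gives a barrier, counted from the separated molecules, that is 2.6 kcal/mol higher, in electronic energy in the gas phase.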